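In the step drawn here, which atoms of the two molecules join, and which bonds are new or gone on the product side?

The groups at the reacting atoms can be read off the reaction as drawn: `O=C[C:3]([CH:5]=[CH2:9])=[CH2:7].C[C:1](c1ccccc1)=[S:4]>>C[C@:1]1(c2ccccc2)[CH2:9][CH:5]=[C:3](C=O)[CH2:7][S:4]1`. As drawn, from left to right, this step is a hetero-Diels-Alder reaction of a diene with a thiocarbonyl compound.

The diene is `O=C[C:3]([CH:5]=[CH2:9])=[CH2:7]`: a chain of four carbons, C7, C3, C5 and C9, with the double bonds C3-C7 and C9-C5 joined through the single bond C5-C3. Its two ends, C7 and C9, are methylene ends. C3 carries an aldehyde group, and C5 carries one hydrogen. The thiocarbonyl compound is `C[C:1](c1ccccc1)=[S:4]`: C1 bears a methyl group and a phenyl group and is double-bonded to S4, which carries nothing further.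

The product is `C[C@:1]1(c2ccccc2)[CH2:9][CH:5]=[C:3](C=O)[CH2:7][S:4]1`, one molecule with a six-membered ring of one sulfur and five carbons, running S4, C1, C9, C5, C3, C7 and back to S4. Two bonds are new on the product side: C9-C1 forms between the methylene end on C5 and the thiocarbonyl carbon, and C7-S4 forms between the methylene end on C3 and the sulfur. C1-S4 drops to a single bond, C3-C7 drops to a single bond, and C9-C5 drops to a single bond. C5-C3 rises to a double bond, the ring's only one, and the aldehyde group on C3 now stands on it. In the product, C1 holds the methyl group, the phenyl group, S4 and C9, and it is drawn with one defined configuration.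

All energies are electronic energies in the gas phase; the two levels differ in how the energy is computed, not in the structures: the geometries are those of B3LYP-D3(BJ)/def2-SVP; each reaction energy is taken between the separate, relaxed molecules of the two sides. This step's reaction energy reads -40.9 kcal/mol at M06-2X/def2-TZVP and -43.2 kcal/mol at ωB97M-V/def2-TZVP; that is a shift of -2.3 kcal/mol. Over 160 counted steps of this class, the median shift is -2.8 kcal/mol and eight of ten fall between -4.3 kcal/mol and -1.4 kcal/mol; this step is among those counted and lies inside that span. As to a further step of the class, take 2.8 kcal/mol off the value at M06-2X/def2-TZVP, and the result estimates that step's reaction energy at ωB97M-V/def2-TZVP; 1.5 kcal/mol is the margin, that span's farthest reach from its median; it is the shift's spread that the margin measures: how near either level comes to the true value is another matter; a margin of more than half the median (1.5 kcal/mol on 2.8 kcal/mol) leaves the sign of the shift settled in eight cases of ten and its size open between -4.3 kcal/mol and -1.4 kcal/mol: what carries over is which way, not how far. For this step the rule yields -40.9 kcal/mol less 2.8 kcal/mol, that is -43.7 kcal/mol, against -43.2 kcal/mol at ωB97M-V/def2-TZVP, 0.5 kcal/mol away, inside the margin; taken over unchanged, the value at M06-2X/def2-TZVP would lie 2.3 kcal/mol from the one at ωB97M-V/def2-TZVP.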